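Which groups sit on or next to the reacting atoms of `C[C:1](/[CH:3]=[N:8]/c1ccc(-c2ccco2)cc1)=[N+:9]=[N-:4]>>C[c:1]1[cH:3][n:8](-c2ccc(-c3ccco3)cc2)[n:4][n:9]1`?

As drawn, from left to right, this step is a ring closure of an alpha-diazoimine to a 1,2,3-triazole.

What does the reactant `C[C:1](/[CH:3]=[N:8]/c1ccc(-c2ccco2)cc1)=[N+:9]=[N-:4]` carry at these atoms? C1 bears a methyl group and the diazo group. The inner diazo nitrogen, N9, has a positive formal charge, and the terminal one, N4, has a negative formal charge. C1 is also bonded to C3, which bears one hydrogen and is joined to the imine nitrogen N8 by a double bond. N8 carries a phenyl ring, and at its para position that ring holds a furan ring, linked through the furan carbon next to oxygen.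

How many molecules take part? One. The atoms N4, N9, C1, C3 and N8 run in an open chain, and N4 and N8 are its two ends.

Which bond is new? N8-N4 forms between those two ends and closes a five-membered ring.

What happens to the other bonds of the chain? Drawn with localised bonds, the ring has a double bond between C1 and C3, where the reactant has a single bond: C1-C3 rises to a double bond. N8-C3 drops to a single bond, and so does C1-N9.

What does each atom bear in the product `C[c:1]1[cH:3][n:8](-c2ccc(-c3ccco3)cc2)[n:4][n:9]1`? The aryl group stands on N8, the hydrogen on C3 and the methyl group on C1, while N4 and N9 carry no substituent and no formal charge.

In this class one molecule passes through the saddle point; its barriers here are measured from the minimum at the reactant end of the path, at B3LYP-D3(BJ)/def2-SVP, on that level's own geometries and harmonic frequencies, the gas ideal at 1 atm, 298.15 K. Three terms lead from the electronic barrier to the free energy of activation: zero-point energy, thermal enthalpy, and minus the temperature times the entropy, each as a change. A correction of +1.0 kcal/mol leads from this step's barrier of 6.6 kcal/mol in electronic energy to 7.6 kcal/mol in free energy. Taken alone the entropy term amounts to +1.8 kcal/mol; with one molecule, translation is kept and rotation nearly so, and what changes is vibration. Four in five of 38 counted steps of the class show a correction from +0.2 kcal/mol to +1.1 kcal/mol, median +0.8 kcal/mol; this step's correction lies inside that range. With 0.8 kcal/mol added, the electronic barrier met the barrier in free energy within 0.6 kcal/mol in at least four of five counted steps; the same serves for a further step of the class. 6.6 kcal/mol plus 0.8 kcal/mol makes 7.4 kcal/mol; computed: 7.6 kcal/mol; the gap, 0.2 kcal/mol, lies inside the margin.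

How often such an estimate holds was counted on some computed cases of the class; for further cases it may hold less often.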